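Let us start with what the board shows. In `C[OH:9]`, O9 carries a methyl group and H9. In `C[N:4](O)[N:6]=[O:5]`, N4 carries a methyl group, a hydroxyl group and the nitrogen N6, and N6 is doubly bonded to O5. On the other side of the arrow we have drawn `C[NH:4]O` and `C[O:9][N:6]=[O:5]`. The former H9 is now bonded to N4, and N6 is now bonded to O9. Reading the two sides against each other, N4-H9 forms, N6-O9 forms, O9-H9 breaks and N4-N6 breaks. The hydroxyl group on N4 and both methyl groups stay as drawn, and none of their bonds stands among those that change.

The calculation locates the saddle point of this step at B3LYP-D3(BJ)/def2-SVP, and the minima on both sides come from this level too. At the saddle point, four of the five named atoms form a ring, and outside it lies N6-O5, a bond that is drawn double on both sides and changes only in its computed order.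

Now the open questions. How high is the saddle point above the two separate molecules? What is the energy balance between reactants and products? And how far do these numbers differ from one level to the next on this set of geometries?

The level is B3LYP-D3(BJ)/def2-SVP in the gas phase and the energies are given in electronic energy, unless something else is named; a barrier is counted from the separated molecules. For the climb, the calculation gives a 31.7 kcal/mol barrier in electronic energy above the separated molecules at B3LYP-D3(BJ)/def2-SVP in the gas phase. The step as a whole carries a 17.2 kcal/mol reaction energy in electronic energy between the separate, relaxed molecules of the two sides at B3LYP-D3(BJ)/def2-SVP in the gas phase.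

Every other level enters as a single point on these geometries. The atoms stay where the optimisation left them, and only the energy is evaluated anew. We take the levels by name: B3LYP/def2-SVP, then M06-2X/def2-TZVP, then ωB97M-V/def2-TZVP.

What do we get from B3LYP/def2-SVP? On those geometries the step shows a 35.2 kcal/mol barrier in electronic energy above the separated molecules at B3LYP/def2-SVP//B3LYP-D3(BJ)/def2-SVP in the gas phase. For the two sides we have a 16.9 kcal/mol reaction energy in electronic energy between the separate, relaxed molecules of the two sides at B3LYP/def2-SVP//B3LYP-D3(BJ)/def2-SVP in the gas phase. Set against B3LYP-D3(BJ)/def2-SVP, B3LYP/def2-SVP//B3LYP-D3(BJ)/def2-SVP raises the barrier, counted from the separated molecules, by 3.5 kcal/mol, both in electronic energy in the gas phase.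

On to M06-2X/def2-TZVP: how high is the saddle point there? The step now shows a 45.5 kcal/mol barrier in electronic energy above the separated molecules at M06-2X/def2-TZVP//B3LYP-D3(BJ)/def2-SVP in the gas phase. Its balance stands at a 15.5 kcal/mol reaction energy in electronic energy between the separate, relaxed molecules of the two sides at M06-2X/def2-TZVP//B3LYP-D3(BJ)/def2-SVP in the gas phase. Set against B3LYP-D3(BJ)/def2-SVP, M06-2X/def2-TZVP//B3LYP-D3(BJ)/def2-SVP raises the barrier, counted from the separated molecules, by 13.8 kcal/mol, both in electronic energy in the gas phase.

And what do we get from ωB97M-V/def2-TZVP, for the saddle point and for the balance? The computed climb is a 43.1 kcal/mol barrier in electronic energy above the separated molecules at ωB97M-V/def2-TZVP//B3LYP-D3(BJ)/def2-SVP in the gas phase. Reactants and products are separated by a 14.1 kcal/mol reaction energy in electronic energy between the separate, relaxed molecules of the two sides at ωB97M-V/def2-TZVP//B3LYP-D3(BJ)/def2-SVP in the gas phase. Set against B3LYP-D3(BJ)/def2-SVP, ωB97M-V/def2-TZVP//B3LYP-D3(BJ)/def2-SVP raises the barrier, counted from the separated molecules, by 11.4 kcal/mol, both in electronic energy in the gas phase.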